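`O=[C:7]=[CH:1]Br.COC(C[CH:2]=[O:5])OC>>COC(C[C@@H:2]1[C@H:1](Br)[C:7](=O)[O:5]1)OC`

`O=[C:7]=[CH:1]F.COC(C[CH:2]=[O:5])OC>>COC(C[C@H:2]1[C@@H:1](F)[C:7](=O)[O:5]1)OC`

The two reactions drawn here belong to one class: read from left to right, each is a [2+2] cycloaddition of a ketene with a carbonyl compound to a beta-lactone.

The single change between the two structures is the halogen on C1 of the ketene: bromine in the bromo member, fluorine in the fluoro member. C1 is the ketene's terminal carbon, bearing that halogen and one hydrogen, and it is double-bonded to C7, the central carbon, which also carries the ketene oxygen. The partner in both reactions is an aldehyde, with C2 as its carbonyl carbon and O5 as its carbonyl oxygen; one methylene group links C2 to a carbon bearing two methoxy groups, a dimethyl acetal that stays untouched. In each reaction C1-C2 forms between the ketene terminus and the aldehyde carbon, and C7-O5 forms between the central ketene carbon and the aldehyde oxygen. C1-C7 drops to a single bond, and C2-O5 drops to a single bond. The halogen stands directly on an atom that gains a bond, and it keeps its own bond to C1. Each product is a four-membered ring of C1, C2, O5 and C7: the beta-lactone, with the halogen on C1, the exocyclic carbonyl oxygen on C7 and the acetal side chain on C2.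

No structure is optimised anew for either level: the geometries are those of B3LYP-D3(BJ)/def2-SVP; both members' barriers are counted from the separated molecules; the numbers compared are electronic energies in the gas phase; two barriers that lie 1.0 kcal/mol or less apart count as too close to call.

The bromo member comes to a barrier of 19.8 kcal/mol at M06-2X/def2-TZVP, the fluoro member to one of 18.2 kcal/mol; the fluoro member's is the lower by 1.6 kcal/mol.

At ωB97M-V/def2-TZVP the barrier is 18.9 kcal/mol for the bromo member and 18.5 kcal/mol for the fluoro member; at 0.4 kcal/mol apart the two are too close to call.

The barriers move by -0.9 kcal/mol for the bromo member and by +0.3 kcal/mol for the fluoro member between M06-2X/def2-TZVP and ωB97M-V/def2-TZVP: the gap (the fluoro member's barrier less the bromo member's) goes from -1.6 kcal/mol to -0.4 kcal/mol and so moves by 1.2 kcal/mol.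

Over 461 counted pairs, made of 357 reactions of this class, by size, the median move is 1.0 kcal/mol for a barrier and 0.2 kcal/mol for a gap, and eight gaps of ten move by 0.6 kcal/mol or less; among the 335 pairs with a called gap at M06-2X/def2-TZVP the order is the same at ωB97M-V/def2-TZVP for 322, the other way round for none and too close to call for 13; this pair is among those counted.

Turning to a further pair of the class, the gap at ωB97M-V/def2-TZVP is estimated as the gap at M06-2X/def2-TZVP, plus or minus 0.6 kcal/mol in eight cases of ten; the barriers themselves move at least twice as far: 1.0 kcal/mol in the median against 0.2 kcal/mol; these numbers are on the change of level alone, not on how true either level is.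

Worked on this pair: a move of 1.2 kcal/mol, beyond the allowance of 0.6 kcal/mol; the fluoro member has the lower barrier at M06-2X/def2-TZVP; at ωB97M-V/def2-TZVP the two are too close to call.

How often such an estimate holds was counted on some computed cases of the class; for further cases it may hold less often.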